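`[CH:3]#[N+:6][O-:8].CCS(=O)(=O)[C:4]#[N:2]>>CCS(=O)(=O)[c:4]1[o:8][n:6][cH:3][n:2]1`

`Cl[C:3]#[N+:6][O-:8].CCS(=O)(=O)[C:4]#[N:2]>>CCS(=O)(=O)[c:4]1[o:8][n:6][c:3](Cl)[n:2]1`

As drawn, from left to right, either reaction is a 1,3-dipolar cycloaddition of a nitrile oxide to a cyano group.

The hydrogen member and the chloro member share one partner, a sulfonyl cyanide: an ethyl group on a sulfonyl sulfur that also carries the cyano group, with C4 triply bonded to N2. The other molecule in each reaction is a nitrile oxide, a chain of C3, N6 and O8 in which C3 is triply bonded to N6, N6 carries a formal positive charge and O8 a formal negative charge. Two bonds form in each reaction: C3-N2 joins the carbon end of the nitrile oxide to the nitrogen of the cyano group, and O8-C4 joins its oxygen to the cyano carbon. As drawn, no bond breaks. The triple bonds C3-N6 and N2-C4 end up as bonds of a ring. The one group that is changed sits on C3: a hydrogen atom in the hydrogen member, a chlorine atom in the chloro member. It is attached directly to an atom of the new bond C3-N2. Each product is an oxadiazole, a five-membered ring running O8, N6, C3, N2, C4 and back to O8, with the ethylsulfonyl group on C4 and the hydrogen or chlorine atom on C3.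

For either member a barrier is the height above the separated molecules; the kind of energy and the medium stay the same throughout: electronic energy, in the gas phase; one set of geometries, from B3LYP-D3(BJ)/def2-SVP, serves both levels; two barriers that lie 1.0 kcal/mol or less apart count as too close to call. At B3LYP-D3(BJ)/def2-SVP the calculation gives 7.5 kcal/mol for the hydrogen member and 2.4 kcal/mol for the chloro member; between the two lies a gap of 5.1 kcal/mol, the chloro member being the lower. At ωB97M-V/def2-TZVP, the hydrogen member has a barrier of 12.1 kcal/mol and the chloro member one of 7.0 kcal/mol, a gap of 5.1 kcal/mol with the chloro member as the lower. Set against B3LYP-D3(BJ)/def2-SVP, ωB97M-V/def2-TZVP moves the hydrogen member's barrier by +4.6 kcal/mol and the chloro member's by +4.6 kcal/mol; the gap, the chloro member's barrier less the hydrogen member's, stays at -5.1 kcal/mol: no move, to the tenth. With 60 pairs of 45 reactions of this class counted, by size, the median move is 3.9 kcal/mol for a barrier and 0.3 kcal/mol for a gap, and eight gaps of ten move by 0.6 kcal/mol or less; counted over the 44 pairs whose gap is called at B3LYP-D3(BJ)/def2-SVP: the same order at ωB97M-V/def2-TZVP in 40, the other order in none, too close to call in 4; the count holds this pair too. If a further pair of this class is in question, the gap at B3LYP-D3(BJ)/def2-SVP stands for the gap at ωB97M-V/def2-TZVP, give or take 0.6 kcal/mol in eight cases of ten; against a gap's 0.3 kcal/mol, a barrier's own median move is 3.9 kcal/mol: twice as much or more; these numbers leave aside how near either level comes to the truth. Worked on this pair: a move of 0.0 kcal/mol, within the 0.6 kcal/mol that eight of ten keep; the chloro member has the lower barrier at B3LYP-D3(BJ)/def2-SVP and at ωB97M-V/def2-TZVP alike: the order holds.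

How often such an estimate holds was counted on some computed cases of the class; for further cases it may hold less often.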